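Start with the two reactants as drawn, `Fc1ccccc1[C@@H:6]1[CH2:9][C:5](c2ccccc2)=[N:4]1` and `FC(F)(F)O[C@H:6]1[CH2:9][C:5](c2ccccc2)=[N:4]1`. Each is a four-membered ring made of C6, C9, C5 and N4. C5 carries a phenyl group and is double-bonded to N4, and C9 is a methylene group. What differs is the group on C6: a 2-fluorophenyl group in one member, a trifluoromethoxy group in the other.

What has to happen in this step? C9-C6 breaks, C9-C5 rises to a double bond, N4-C6 rises to a double bond, and C5-N4 drops to a single bond. The ring opens to a chain, `C=C(/N=C/c1ccccc1F)c1ccccc1` in one case and `C=C(/N=C/OC(F)(F)F)c1ccccc1` in the other.

Where does the varied group stand relative to all this? Directly on a reacting atom, as C6 is one end of the bond that breaks and one end of a bond that rises to a double bond. That leaves you with three questions. What does exchanging the group do to the barrier? How far has the breaking bond come at each transition state? And where does each step end?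

Take the energy first. What follows is electronic energy at ωB97M-V/def2-TZVP on geometries from B3LYP-D3(BJ)/def2-SVP in the gas phase wherever nothing else is named, with each barrier counted from the reactant at its lowest located minimum. For this pair, the calculation tells you that going from the trifluoromethoxy member to the 2-fluorophenyl member raises the barrier in electronic energy above the reactant at its lowest located minimum at ωB97M-V/def2-TZVP//B3LYP-D3(BJ)/def2-SVP in the gas phase by 1.5 kcal/mol, from 30.6 kcal/mol to 32.1 kcal/mol.

Now look at the two transition states, one beside the other. For this part you need one convention: bond orders are Wiberg bond orders in the IAO basis, at B3LYP-D3(BJ)/def2-SVP. Which bond do you ask about? Take C9-C6, the bond attached to the carbon that carries the group. How far has it changed at the saddle point? The share of its change in bond order that C9-C6 has made at the transition state of the trifluoromethoxy member, 47%, and that at the transition state of the 2-fluorophenyl member, 46%, are about the same. And where does the saddle point sit along the path? The transition state is central in both members.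

Next, go to the open chains at the end of the step. The reaction energy in electronic energy between the separate, relaxed molecules of the two sides at ωB97M-V/def2-TZVP//B3LYP-D3(BJ)/def2-SVP in the gas phase for the trifluoromethoxy member, -1.8 kcal/mol, and that for the 2-fluorophenyl member, -1.1 kcal/mol, are about the same.

Finally, hold this pair of barriers beside the first pair and judge for yourself: the barrier in electronic energy above the reactant at its lowest located minimum at B3LYP-D3(BJ)/def2-SVP in the gas phase for the trifluoromethoxy member, 27.1 kcal/mol, and that for the 2-fluorophenyl member, 27.8 kcal/mol, are about the same.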